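The case opens at the reactant end of the path, with the reaction as drawn: `CC(C)(C)c1cc[n:2][c:6]([N:8]=[N+:9]=[N-:5])c1>>CC(C)(C)c1cc[n:2]2[c:6](c1)[n:8][n:9][n:5]2`. As drawn, from left to right, this step is an azide-tetrazole ring closure.

On the left stands a six-membered ring with one ring nitrogen, N2, and a tert-butyl group on one of its carbons. C6, the ring carbon bonded to N2, carries a chain of three nitrogens. N8 is the atom bonded to C6, N9 is the middle atom with a formal positive charge, and N5 is the terminal atom with a formal negative charge. In this structure N2 and N5 share no bond. On the right, the drawing has a second ring, five-membered, fused to the six-membered one. Its atoms are N2, C6, N8, N9 and N5, with N8 and N9 standing between C6 and N5. The tert-butyl group and the remaining ring atoms keep the connections they have on the left.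

Reading the two drawings against each other, the one new bond is N2-N5, which closes the ring, and nothing is drawn as broken. By bond order is meant the Wiberg bond order in the IAO basis. In those terms the calculation assigns C6-N8 an upward change of order and N9-N5 a downward one.

What stays open can be put as questions. How high is the barrier to closing N2-N5? Where on the stretch of the path in which the bonds change does the transition state lie? At what point of that stretch does N2-N5 reach the middle of its change? And in how many stages do the bonds change?

What follows is electronic energy at B3LYP-D3(BJ)/def2-SVP in the gas phase wherever nothing else is named, with each barrier counted from the minimum at the reactant end of the path. The distance to watch is the gap between N2 and N5, the two atoms that the new bond must join. At 1% of the stretch of the path in which the bonds change the electronic energy at B3LYP-D3(BJ)/def2-SVP in the gas phase is 13.7 kcal/mol above the minimum at the reactant end of the path, with N2-N5 at 2.46 Å (bond order 0.08).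

The next thing to look at is the top of the climb. How high does it stand? The path has a barrier in electronic energy above the minimum at the reactant end of the path at B3LYP-D3(BJ)/def2-SVP in the gas phase that comes to 20.6 kcal/mol. Beside it stands a barrier in electronic energy above the minimum at the reactant end of the path at ωB97M-V/def2-TZVP//B3LYP-D3(BJ)/def2-SVP in the gas phase that comes to 20.2 kcal/mol. And where does that top lie? The transition state comes at 48% of the stretch of the path in which the bonds change. Judged by how far the bond changes have come, the transition state is early.

How far apart are N2 and N5 at that top, and what bond order do they share there? At 48% of the stretch of the path in which the bonds change the electronic energy at B3LYP-D3(BJ)/def2-SVP in the gas phase is 20.6 kcal/mol above the minimum at the reactant end of the path, with N2-N5 at 1.98 Å (bond order 0.45). The middle of the change in this one bond comes next into view. N2-N5 reaches half of its change at 60% of the stretch of the path in which the bonds change. As for the stages, along the path the bonds change in one stage.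

What remains to look at is the far side of the top, where the gap between N2 and N5 is the distance to read once more. At 75% of the stretch of the path in which the bonds change the electronic energy at B3LYP-D3(BJ)/def2-SVP in the gas phase is 16.2 kcal/mol above the minimum at the reactant end of the path, with N2-N5 at 1.69 Å (bond order 0.80). The point at 75% of that stretch is not the path's end: its energy stands 14.4 kcal/mol above the minimum at the product end of the path. For the step as a whole the calculation gives a 1.8 kcal/mol reaction energy in electronic energy between the minima at the two ends of the path at B3LYP-D3(BJ)/def2-SVP in the gas phase. This step's reaction energy is better taken from ωB97M-V/def2-TZVP, which on the same geometries gives -3.7 kcal/mol. In electronic energy the step is therefore downhill, not uphill.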